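`C[SiH:9](C)[CH2:3][CH:6]=[O:4]`

The question: what does a cyanomethyl group in place of hydrogen on C6 do to the barrier of this shift of silicon from carbon to oxygen, and to its transition state?

The hydrogen member is drawn as `C[SiH:9](C)[CH2:3][CH:6]=[O:4]>>C[SiH:9](C)[O:4][CH:6]=[CH2:3]`, the cyanomethyl member as `C[SiH:9](C)[CH2:3][C:6](CC#N)=[O:4]>>C[SiH:9](C)[O:4][C:6](CC#N)=[CH2:3]`. In both, Si9 carries two methyl groups and a hydrogen and is bonded to C3, a methylene next to the carbonyl carbon C6. O4 is double-bonded to C6. The Si9-O4 bond forms and the Si9-C3 bond breaks, while C3-C6 rises to a double bond and C6-O4 drops to a single bond. The group that varies stands on C6, the atom bonded to both C3 and O4, and the cyano group is attached to C6 through a methylene.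

The forecaster reasoned that the comparison was essentially ketone against aldehyde. It reasoned that the decisive event would be the carbonyl oxygen reaching toward silicon. A ketone oxygen should be the stronger nucleophile, and the forecaster judged that the cyano group would dampen this without cancelling it. The enol ether product of the cyanomethyl member should be the more stabilized of the two. The forecaster concluded that the cyanomethyl member would have the lower barrier, and it guessed the size of the gap.

What follows is electronic energy at ωB97M-V/def2-TZVP on geometries from B3LYP-D3(BJ)/def2-SVP in the gas phase wherever nothing else is named, with each barrier counted from the reactant at its lowest located minimum. Now the direction of the effect: the blind forecast that the cyanomethyl member would have the lower barrier does not hold: the barrier in electronic energy above the reactant at its lowest located minimum at ωB97M-V/def2-TZVP//B3LYP-D3(BJ)/def2-SVP in the gas phase for the cyanomethyl member, 33.6 kcal/mol, is higher than that for the hydrogen member, 31.8 kcal/mol. The blind forecast of 2.0 kcal/mol for the gap by which the cyanomethyl member would lie below the other, both barriers taken in electronic energy above the reactant at its lowest located minimum at ωB97M-V/def2-TZVP//B3LYP-D3(BJ)/def2-SVP in the gas phase, came out 3.8 kcal/mol too large. Set side by side in the calculation, the barrier in electronic energy above the reactant at its lowest located minimum at ωB97M-V/def2-TZVP//B3LYP-D3(BJ)/def2-SVP in the gas phase of the cyanomethyl member lies 1.8 kcal/mol above that of the hydrogen member.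

Now the transition states. By bond order is meant the Wiberg bond order in the IAO basis, at B3LYP-D3(BJ)/def2-SVP. The change sits on C6, and the bonds to ask about are those at silicon, Si9-O4 and then Si9-C3. For these two bonds, the two members are about the same in the Si9-O4 distance, the Si9-C3 distance, the share of its change in bond order that Si9-O4 has made and the share of its change in bond order that Si9-C3 has made, all at the transition state. Within the hydrogen member, at the transition state of the hydrogen member, Si9-C3 and Si9-O4 are about equally far along. Along the path, the transition state is central in both members.

The step ends at the products, where the reaction energy in electronic energy between the separate, relaxed molecules of the two sides at ωB97M-V/def2-TZVP//B3LYP-D3(BJ)/def2-SVP in the gas phase for the cyanomethyl member, -8.8 kcal/mol, is higher than that for the hydrogen member, -11.5 kcal/mol. At this level, with each product counted from its own reactant, the guess that the cyanomethyl member's enol ether would be the more stabilized does not hold. A final comparison concerns the barriers again: the barrier in electronic energy above the reactant at its lowest located minimum at B3LYP-D3(BJ)/def2-SVP in the gas phase for the hydrogen member, 35.0 kcal/mol, is lower than that for the cyanomethyl member, 36.9 kcal/mol.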